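Begin with the groups on and next to the reacting atoms, and read them off the drawing: `C[C:2](N)=[CH2:7].[H]/N=N\[CH:3]=N/[H]>>[H]/N=N\[C:3](=N\[H])[CH2:7][CH:2](C)N`. In this step a carbon-carbon bond forms, a carbon-hydrogen bond forms, a carbon-hydrogen bond breaks and a carbon-carbon double bond becomes a single bond; the steps of its class, steps that start from two molecules, taken from a public data set and computed anew, all share this pattern of bonds between the same elements. Membership goes by the changing bonds and by which of them share an atom, not by what else the molecules bear; the largest member has 10 non-hydrogen atoms.

What does each molecule bring? The alkene `[CH2:7]=[C:2](C)N` carries a methyl group and an amino group on C2, and C2 is double-bonded to C7, a methylene end with two hydrogens and nothing else. The partner `[H]/N=[CH:3]\N=N/[H]` has one carbon, C3. That carbon bears the hydrogen H3, a double bond to an imine nitrogen with its own hydrogen, and a single bond to a nitrogen that carries a nitrogen-nitrogen double bond ending in a hydrogen. Where does H3 end up? C3-H3 breaks and C2-H3 forms, so H3 now stands on the carbon with the methyl and amino groups. What takes its place on C3? C7-C3 forms, a new carbon-carbon bond to the methylene end, and C2-C7 drops to a single bond. At the saddle point the reacting atoms C2, C7, C3 and H3 form a ring of four atoms. The product `[H]/N=N\[C:3]([CH2:7][CH:2](C)N)=N\[H]` has C7 as a methylene link between C3 and C2; C3 now bears C7 beside its two nitrogens, and C2 bears the former H3, the methyl group, the amino group and C7.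

The two barriers are taken from the separated molecules; one level serves throughout, B3LYP-D3(BJ)/def2-SVP, for geometries and harmonic frequencies too; free energies are for ideal gases at 1 atm each, 298.15 K; in this class two molecules meet at the saddle point. Three terms lead from the electronic barrier to the free energy of activation: zero-point energy, thermal enthalpy, and minus the temperature times the entropy, each as a change. This step has an electronic barrier of 34.5 kcal/mol; in free energy it stands at 47.5 kcal/mol: a correction of +13.0 kcal/mol. +13.7 kcal/mol is the entropy term by itself: where two molecules moved and turned freely, one unit does so at the saddle point, and the rest has become vibration. 72 of this class's steps give a median correction of +12.5 kcal/mol; their middle four fifths span +10.0 kcal/mol to +14.5 kcal/mol; the step told here lies inside that range. The rule to carry over: electronic barrier plus 12.5 kcal/mol gives the barrier in free energy, within 2.5 kcal/mol for at least four in five counted steps. Checked on this step itself: 47.0 kcal/mol from the rule, 47.5 kcal/mol from the calculation, a distance of 0.5 kcal/mol, inside the margin.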